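`FC(F)[C:10]1=[CH:9][C:1](=[O:3])[C:4](=[O:5])[O:8]1>>FC(F)[C:10]([CH:9]=[C:1]=[O:3])=[O:8].[C-:4]#[O+:5]`

`CCOC(=O)[C:10]1=[CH:9][C:1](=O)[C:4](=[O:5])[O:8]1>>CCOC(=O)[C:10]([CH:9]=[C:1]=O)=[O:8].[C-:4]#[O+:5]`

One class holds both reactions shown: taken from left to right as drawn, either one is a loss of carbon monoxide from a furan-2,3-dione to an alpha-oxoketene.

The single change between the two structures: the difluoromethyl member carries a difluoromethyl group on C10, and the ethoxycarbonyl member carries an ethoxycarbonyl group there. Left-hand side, in both: one molecule, a five-membered ring of four carbons and one oxygen. Right-hand side, in both: two molecules, an open-chain alpha-oxoketene and carbon monoxide.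

Bond changes, told once for both members. No bond joins two atoms that were unbonded on the left. Two bonds are gone: O8-C4 and C4-C1. C4 and O5 make up the carbon monoxide, and C4-O5 rises to a triple bond. In the chain, O8-C10 rises to a double bond, and C10 is now a carbonyl carbon with O8 as its oxygen. C9-C10 drops to a single bond. C1-C9 rises to a double bond, and C1 now carries two double bonds, one to C9 and one to its oxygen.

The changed group sits directly on one of the atoms whose bonds change. On the left that atom is the ring carbon C10, bonded to O8 and C9. On the right the group is on C10 again, now the carbonyl carbon of the chain.

For both members the reaction energy is taken between the separate, relaxed molecules of the two sides, right-hand side less left-hand side; lower means more negative or less positive, and a lower member is named only where the two differ by more than 1.0 kcal/mol; neither the kind of energy nor the level changes: each number is an electronic reaction energy at B3LYP-D3(BJ)/def2-SVP; structures are not part of the comparison: reactants and products are the gas-phase ones in both media.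

The difluoromethyl member has a reaction energy of 16.5 kcal/mol in the gas phase, the ethoxycarbonyl member one of 15.4 kcal/mol, so that the ethoxycarbonyl member lies 1.1 kcal/mol lower.

In a conductor-like polarizable continuum model of acetonitrile the difluoromethyl member shows a reaction energy of 18.0 kcal/mol, the ethoxycarbonyl member one of 16.4 kcal/mol: the ethoxycarbonyl member is lower in reaction energy by 1.6 kcal/mol.

Subtracting the difluoromethyl member's reaction energy from the ethoxycarbonyl member's gives the energy of a formal exchange: the ethoxycarbonyl member's reaction forwards, the difluoromethyl member's backwards.

Putting the conductor-like model of acetonitrile in place of the gas phase shifts the difluoromethyl member's reaction energy by +1.5 kcal/mol and the ethoxycarbonyl member's by +1.0 kcal/mol; the difference between the two changes by 0.5 kcal/mol, from -1.1 kcal/mol to -1.6 kcal/mol.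

In this class, where 341 pairs of 235 reactions are counted, 0.4 kcal/mol is the median size of a difference's change, 1.7 kcal/mol that of a reaction energy's shift; in eight pairs out of ten the change is 1.0 kcal/mol or less; for the 196 pairs that can be ranked in the gas phase, the ranking in the conductor-like model of acetonitrile is the same in 185, reversed in 1 and too close to call in 10; this pair was itself counted.

Given a further pair from this class, take the difference in the conductor-like model of acetonitrile to be its value in the gas phase: within 1.0 kcal/mol of that value eight times out of ten; the ranking is kept in 185 of 196 ranked pairs; the 0.4 kcal/mol of a difference compares with 1.7 kcal/mol for a reaction energy on its own: at least double; what is measured is the change of medium, not the error of the continuum model.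

This pair: a change of 0.5 kcal/mol in the difference, within the 1.0 kcal/mol that covers eight pairs in ten; and the ethoxycarbonyl member keeps the lower reaction energy from the gas phase to the conductor-like model of acetonitrile.

How often such an estimate holds was counted on some computed cases of the class; for further cases it may hold less often.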